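Look first at what the drawings settle. In `[CH2:3]=[CH:7][O:9][C@H:4]([CH:6]=[CH2:2])C1CC1`, C4 carries a cyclopropyl group; in `[CH2:3]=[CH:7][O:9][C@H:4]([CH:6]=[CH2:2])O[Si](C)(C)C`, C4 carries a trimethylsiloxy group. The rest is shared: C4 also bears O9 and C6, O9 is bonded to C7, C7 is double-bonded to C3, and C6 is double-bonded to C2. What must change? C3-C2 forms and O9-C4 breaks, while C7-O9 and C4-C6 rise to double bonds and C3-C7 and C6-C2 drop to single bonds. The varied group stands on C4, an atom that loses a bond. In each member the reacting atoms form a ring of six atoms at the transition state, a boat.

What should such a group do to the step? The forecaster reasoned that C4 would develop partial positive character as O9 departs. A group on C4 that could donate into the emptying orbital should lower the barrier. The cyclopropyl group was thought to donate through its bent ring bonds, and only in an orientation that the boat might deny it. The trimethylsiloxy group should donate more strongly through an oxygen lone pair attached directly to C4. The forecaster concluded that the trimethylsiloxy member would have the lower barrier and would lie below the other by a stated gap.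

Unless something else is named, an energy here is an electronic energy at ωB97M-V/def2-TZVP on geometries from B3LYP-D3(BJ)/def2-SVP in the gas phase, and a barrier is counted from the reactant at its lowest located minimum. On the order of the two members, the blind forecast that the trimethylsiloxy member would have the lower barrier holds: the barrier in electronic energy above the reactant at its lowest located minimum at ωB97M-V/def2-TZVP//B3LYP-D3(BJ)/def2-SVP in the gas phase for the trimethylsiloxy member, 30.7 kcal/mol, is lower than that for the cyclopropyl member, 36.2 kcal/mol. The blind forecast of 3.0 kcal/mol for the gap by which the trimethylsiloxy member would lie below the other, both barriers taken in electronic energy above the reactant at its lowest located minimum at ωB97M-V/def2-TZVP//B3LYP-D3(BJ)/def2-SVP in the gas phase, came out 2.5 kcal/mol too small. With the cyclopropyl group on C4 in place of the trimethylsiloxy group, the barrier in electronic energy above the reactant at its lowest located minimum at ωB97M-V/def2-TZVP//B3LYP-D3(BJ)/def2-SVP in the gas phase of the cyclopropyl member lies 5.5 kcal/mol above that of the trimethylsiloxy member. A sceptic also asks what the energies from the geometry calculation say. The barrier in electronic energy above the reactant at its lowest located minimum at B3LYP-D3(BJ)/def2-SVP in the gas phase for the trimethylsiloxy member, 23.1 kcal/mol, is lower than that for the cyclopropyl member, 29.6 kcal/mol.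

What do the two transition states look like, bond by bond? Charges are IAO charges and bond orders are Wiberg bond orders in the IAO basis, at B3LYP-D3(BJ)/def2-SVP. The bond on the varied carbon comes up for questioning at once: how far has O9-C4 come? The share of its change in bond order that O9-C4 has made at the transition state of the cyclopropyl member, 63%, is smaller than that at the transition state of the trimethylsiloxy member, 69%. How does it stand against the forming bond within each member? O9-C4 is further along than C3-C2 at the transition state of the trimethylsiloxy member, and at the transition state of the cyclopropyl member, C3-C2 is less advanced than O9-C4. And what of C3-C2 and the two carbons it joins? The two members are about the same in the share of its change in bond order that C3-C2 has made, the charge on C3 and the charge on C2, all at the transition state. Where on the path do the two transition states stand? The transition state is central in both members. Where does each member end up? The reaction energy in electronic energy between the separate, relaxed molecules of the two sides at ωB97M-V/def2-TZVP//B3LYP-D3(BJ)/def2-SVP in the gas phase for the trimethylsiloxy member, -16.7 kcal/mol, and that for the cyclopropyl member, -16.8 kcal/mol, are about the same.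

Do charges differ anywhere, then? On the carbon that carries the varied group, the charge on C4 at the transition state of the cyclopropyl member, 0.03 e, is more negative than that at the transition state of the trimethylsiloxy member, 0.22 e. At the oxygen bonded to that carbon in the reactant, the charge on O9 at the transition state of the trimethylsiloxy member, -0.49 e, is more negative than that at the transition state of the cyclopropyl member, -0.45 e. Does the barrier go along with the charge on O9 in this pair?

In this pair the lower barrier in electronic energy above the reactant at its lowest located minimum at ωB97M-V/def2-TZVP//B3LYP-D3(BJ)/def2-SVP in the gas phase goes with the more negative charge on O9 at the transition state.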